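On seeing the two structures, the forecaster thought of a four-membered ring closing across two double bonds. What are the two molecules? In the naming used from here on, partner A is `[O:8]=[CH:3]O`, which bears C3 and O8, and partner B is `N/[N:9]=[N:5]\O`, which bears N5 and N9. The whole change is written `O[CH:3]=[O:8].N/[N:9]=[N:5]\O>>N[N:9]1[O:8][CH:3](O)[N:5]1O`. Two new bonds are needed: N5-C3 forms and N9-O8 forms. The reacting atoms make a ring of four atoms. The product is `NN1OC(O)N1O`.

Which end of the ring would close more tightly? The forecaster reasoned that C3 should be the site that accepts electrons, although it thought the hydroxyl group on C3 would weaken that. The forecaster argued that the amino group on N9 would push electron density across the double bond onto N5, so that N5 should be the attacking nitrogen. It reasoned that O8 would swing onto N9 only once it carried negative charge. The forecaster therefore expected N5-C3 to be the shorter of the two contacts at the transition state.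

Where on the path would the transition state lie? The forecaster held that the small ring with its weak nitrogen-oxygen single bonds should cost energy, since it thought two pi bonds would be given up for it. It concluded that the ring closure should run uphill and that the transition state should be late. How high would the climb be? The forecaster reasoned that an addition of this type would get no help from orbital symmetry, and it expected a high barrier.

Now the questions can be put to the calculation one at a time. What must be known about the geometry is the pair of forming distances. The saddle point shows 1.57 Å for N5-C3 and 1.91 Å for N9-O8 at the transition state. For scale, the calculation gives N5-C3 at 1.52 Å at the product end of the path and N9-O8 at 1.54 Å.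

How far have the bonds themselves come? A convention is needed before that can be answered: the charges are IAO charges and the bond orders are of Wiberg's kind, in the IAO basis, at B3LYP-D3(BJ)/def2-SVP. By that count, N5-C3 has covered 87% of the way to its product bond order at the transition state, and N9-O8 has covered 55% of the way to its product bond order. Which way does charge move between the two molecules? The calculation finds that partner A has taken up 0.21 e of charge at the transition state.

How high is the saddle point? Again a convention comes in front: energies are given in electronic energy at ωB97M-V/def2-TZVP//B3LYP-D3(BJ)/def2-SVP in the gas phase, unless something else is named, and a barrier is counted from the complex of the two partners. The calculation gives a barrier of 72.3 kcal/mol in electronic energy above the complex of the two partners at ωB97M-V/def2-TZVP//B3LYP-D3(BJ)/def2-SVP in the gas phase. What lies on the far side of it? The ring comes with a reaction energy of 64.4 kcal/mol in electronic energy between the minima at the two ends of the path at ωB97M-V/def2-TZVP//B3LYP-D3(BJ)/def2-SVP in the gas phase. What does the climb consist of? From the other starting point, the 36.4 kcal/mol of electronic energy to distort partner A, the 21.9 kcal/mol of electronic energy to distort partner B and the electronic interaction energy of 2.6 kcal/mol between them add up to the barrier of 60.9 kcal/mol in electronic energy above the separated molecules at B3LYP-D3(BJ)/def2-SVP in the gas phase.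

That leaves the guesses, item by item. On the carbon-nitrogen contact: the blind forecast of 1.70 Å for N5-C3 at the transition state came out 0.13 Å too long, which counts as a hit. On the nitrogen-oxygen contact: the forecast of 1.95 Å for N9-O8 came out 0.04 Å too long, which counts as a hit. On the place of the saddle point along the path: the blind forecast that the transition state would be late holds: this is a late transition state. On the height of the climb: the blind forecast of 38.0 kcal/mol for the barrier in electronic energy above the complex of the two partners at ωB97M-V/def2-TZVP//B3LYP-D3(BJ)/def2-SVP in the gas phase came out 34.3 kcal/mol too low.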